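`CC(C)Oc1cc[c:7](-[c:9]2[n:1][o:3][c:2](=O)[o:6]2)cn1>>CC(C)Oc1cc[c:7]([N:1]=[C:9]=[O:6])cn1.O=[C:2]=[O:3]`

`O=[c:2]1[o:3][n:1][c:9](-[c:7]2ccc(-c3ccccc3)nc2)[o:6]1>>O=[C:2]=[O:3].c1ccc(-c2cc[c:7]([N:1]=[C:9]=[O:6])cn2)cc1`

One class holds both reactions shown: taken from left to right as drawn, either one is a loss of carbon dioxide from a dioxazolone to an isocyanate (the Lossen type).

One group changes between the two structures: the isopropoxy member has an isopropoxy group on its pyridine ring, and the phenyl member has a phenyl group at that same position. Each left-hand side is a single molecule, a pyridine ring carrying a five-membered dioxazolone ring. In the dioxazolone, C9 is bonded to N1 and O6, N1 is bonded to O3, and C2 is bonded to O3 and O6 and carries the carbonyl oxygen outside the ring. The single bond C7-C9 joins this ring to C7 of the pyridine. Each right-hand side is two molecules: a pyridine with the isocyanate chain of N1, C9 and O6 on C7, and carbon dioxide, made up of C2, O3 and the carbonyl oxygen. One new bond stands on the right-hand side, C7-N1. Three bonds are gone: C7-C9, N1-O3 and C2-O6. C9-O6 rises to a double bond, and so does O3-C2. The changed group sits on none of the atoms whose bonds change and on no neighbour of them. On both sides of both reactions it is further off: its carbon lies across the pyridine ring from C7 and is bonded to the ring nitrogen.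

The four numbers rest on the structures optimised at B3LYP-D3(BJ)/def2-SVP, on which the harmonic frequencies are computed at the same level; a reaction energy is, for both members, the difference between the separate, relaxed molecules of the two sides, left-hand side subtracted from right-hand side; lower means further towards the negative; at 1.0 kcal/mol or less apart, two reaction energies are too close to call; the reaction energies compared come from the single level B3LYP-D3(BJ)/def2-SVP, for the gas phase; free energy is meant at 298.15 K, with each molecule as an ideal gas at 1 atm; where one molecule becomes two, vibration is traded for the free motion of a further molecule, and the entropy so gained puts the reaction energy in free energy below the electronic one.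

In electronic energy the reaction energy of the isopropoxy member is -39.4 kcal/mol and that of the phenyl member -41.3 kcal/mol; the two differ by 1.9 kcal/mol, with the phenyl member the lower.

The isopropoxy member has a reaction energy of -53.6 kcal/mol in free energy, the phenyl member one of -55.9 kcal/mol: a difference of 2.3 kcal/mol, and the phenyl member lies lower.

On paper, the phenyl member's reaction forwards and the isopropoxy member's backwards add up to an exchange, whose energy is the phenyl member's reaction energy less the isopropoxy member's.

On going from electronic energy to free energy the reaction energy of the isopropoxy member shifts by -14.2 kcal/mol, the one of the phenyl member by -14.6 kcal/mol; the difference reads -1.9 kcal/mol in electronic energy and -2.3 kcal/mol in free energy and so changes by 0.4 kcal/mol.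

The count for this class covers 269 pairs built from 190 reactions: by size, reaction energies shift by 14.1 kcal/mol in the median and differences change by 0.3 kcal/mol; eight in ten differences change by no more than 0.6 kcal/mol; ranking is possible in electronic energy for 104 pairs: in free energy the ranking comes out the same in 93, opposite in none, too close to call in 11; this pair was itself counted for the class.

If a further pair from the class is to be judged, the difference in electronic energy serves as the estimate in free energy, to within 0.6 kcal/mol eight times out of ten; the lower member stays the lower in 93 of 104 pairs that can be ranked; single reaction energies are shifted at least twice as much, 14.1 kcal/mol against 0.3 kcal/mol in the median; the 0.6 kcal/mol reflects how the differences scatter, not how accurate the harmonic treatment is.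

This pair's own difference changes by 0.4 kcal/mol between the two settings, within the rule's 0.6 kcal/mol; and the phenyl member keeps the lower reaction energy from electronic energy to free energy.

How often such an estimate holds was counted on some computed cases of the class; for further cases it may hold less often.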